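The reacting atoms of this step sit on a two-carbon chain that links a sulfinyl group to a pyridine ring: `C[S@:7](=[O:2])[CH2:8][CH2:5]c1ccncc1>>C[S:7][OH:2].c1cc([CH:5]=[CH2:8])ccn1`. The step drawn here, read from left to right, is a sulfoxide syn elimination.

The left side holds one molecule, `C[S@:7](=[O:2])[CH2:8][CH2:5]c1ccncc1`, a chiral sulfoxide. Its sulfur, S7, bears a methyl group, the oxygen O2 and the methylene carbon C8, and the drawing specifies the configuration at S7. C8 is bonded to C5, which carries two hydrogens, one of them H5, and the pyridine ring, joined through the ring carbon para to the nitrogen. Counted along the chain from S7, C5 is the second carbon, so H5 starts on a carbon that has no bond to sulfur.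

The right side holds two molecules. One is `C[S:7][OH:2]`, methanesulfenic acid, with the former H5 on O2. The other is `[CH2:8]=[CH:5]c1ccncc1`, a vinylpyridine; on its vinyl group, C5 is the carbon bearing the ring and C8 is the methylene end. The new bond is H5-O2, between the hydrogen taken from C5 and the sulfoxide oxygen. Two bonds break: H5-C5 and C8-S7. C5-C8 rises to a double bond. The sulfur-oxygen bond is drawn double on the left and single on the right, and the sulfur on the right carries no configuration mark.

In this class one molecule becomes two; a single level serves throughout, B3LYP-D3(BJ)/def2-SVP in the gas phase, for geometries and harmonic frequencies too; both reaction energies are taken between the separate, relaxed molecules of the two sides, the reactant side's energy being taken off the product side's; 298.15 K, every species an ideal gas at 1 atm. A correction of -15.5 kcal/mol leads from this step's reaction energy of 11.0 kcal/mol in electronic energy to -4.5 kcal/mol in free energy. One molecule ends as two, so vibration has turned into free motion: the entropy term alone comes to -13.4 kcal/mol; beside the entropy term stands -2.1 kcal/mol of zero-point energy and thermal enthalpy. Over 8,144 computed steps of every class in which one molecule becomes two (up to 24 non-hydrogen atoms), the correction has a median of -15.1 kcal/mol, and four in five lie between -17.1 kcal/mol and -13.3 kcal/mol; for a similar step of a class not counted here: take 15.1 kcal/mol off its electronic reaction energy; margin 2.0 kcal/mol. That margin comes from the steps counted, most of which lose a small molecule, and does not hold for every class: many steps that split a molecule take off about 18 kcal/mol. Among 93 counted steps of this class the median correction is -15.5 kcal/mol; -17.1 kcal/mol to -14.4 kcal/mol holds four in five; the step told here stands inside that range. The finer rule puts the reaction energy in free energy of a further step of the class at its electronic reaction energy less 15.5 kcal/mol, margin 1.6 kcal/mol (how far that range reaches from its median); a margin here is on the correction alone, not on the reaction energy's own accuracy. This step by the coarser rule: -4.1 kcal/mol, against -4.5 kcal/mol from the calculation, a gap of 0.4 kcal/mol, inside that rule's margin of 2.0 kcal/mol. With the class's median, 11.0 kcal/mol less 15.5 kcal/mol, the estimate for this step, -4.5 kcal/mol, meets the computed value to the tenth; on this step the class's rule is the closer of the two. A basis as small as def2-SVP describes oxidised sulfur poorly. On the same geometries the more reliable ωB97M-V/def2-TZVP gives this step an electronic reaction energy of +18.2 kcal/mol. In free energy that makes +2.7 kcal/mol, which is uphill, not downhill.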